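Look at the open chain `C/[C:5]([N:9]=[C:4]=N)=[C:6](\C)O` and read off what sits where. C6 carries a hydroxyl group and a methyl group and is drawn with a double bond to C5. C5 carries the other methyl group and is tied to N9. N9 is drawn with a double bond to C4, and C4 has a second double bond to a terminal nitrogen that bears a hydrogen. In the product `[H]/N=[C:4]1/[N:9]=[C:5](C)[C:6]1(C)O` the four atoms C4, N9, C5 and C6 make up a ring, and the terminal nitrogen stays outside it.

Which bonds have to change? C6-C4 forms. C6-C5 drops to a single bond. C5-N9 rises to a double bond. N9-C4 drops to a single bond. The reacting atoms form a ring of four atoms at the transition state.

What would you expect from the drawing alone? The forecaster reasoned that only one new sigma bond is made while the double bonds shift, so the closure should pass through a single transition state without a stop on the way. The forecaster argued that the carbon with the hydroxyl group should act as a nucleophile toward the carbon between the two nitrogens, and that this polarity should ease the climb. The forecaster thought that the small ring in the product would be costly, so that the closure would run against the energy or about level. The forecaster concluded that the transition state should look like the product. Weighing cost against polarity, it reasoned that the barrier should come out in a middling range.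

Now walk along the path, with two conventions set down beforehand. On energies, barriers are counted from the minimum at the reactant end of the path; unless something else is named they are given in electronic energy, in the gas phase, at B3LYP-D3(BJ)/def2-SVP. On the bonds, bond orders are Wiberg bond orders in the IAO basis and charges are IAO charges.

Where is the top, and where does the new bond stand there? Keep your eye on the two carbon atoms that are closing the ring: at 40% of the stretch of the path in which the bonds change the electronic energy at B3LYP-D3(BJ)/def2-SVP in the gas phase is 56.6 kcal/mol above the minimum at the reactant end of the path, with C6-C4 at 2.06 Å (bond order 0.44). The calculation gives a barrier of 56.6 kcal/mol in electronic energy above the minimum at the reactant end of the path at B3LYP-D3(BJ)/def2-SVP in the gas phase. On the same geometries the second method gives a barrier of 52.0 kcal/mol in electronic energy above the minimum at the reactant end of the path at ωB97M-V/def2-TZVP//B3LYP-D3(BJ)/def2-SVP in the gas phase. On the height of the climb, the blind forecast of 30.0 kcal/mol for the barrier in electronic energy above the minimum at the reactant end of the path at B3LYP-D3(BJ)/def2-SVP in the gas phase came out 26.6 kcal/mol too low.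

How does that spot on the path relate to the bond changes? On the position of the transition state, the blind forecast that the transition state would be late does not hold: judged by how far the bond changes have come, the transition state is central.

Next, go toward the product end and look again at the same pair of carbon atoms, now as part of the four-membered ring. The calculation finds that at 94% of the stretch of the path in which the bonds change the electronic energy at B3LYP-D3(BJ)/def2-SVP in the gas phase is 39.8 kcal/mol above the minimum at the reactant end of the path, with C6-C4 at 1.68 Å (bond order 0.84).

Does anything interrupt the route between these two points? On the shape of the path, the blind forecast that the path would run in one stage holds: the path has a single stage.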